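Bonds to make and break in `C[C:6]1=[CH:9][C:2](=O)[C@@:3]1(C)Cl>>C/[C:6]([CH:9]=[C:2]=O)=[C:3](\C)Cl`: C2-C3, C2-C9, C6-C3 and C9-C6. The step drawn here, read from left to right, is an electrocyclic ring opening of a cyclobutenone to a vinylketene.

Start with the reactant, `C[C:6]1=[CH:9][C:2](=O)[C@@:3]1(C)Cl`. Its four-membered ring runs C2, C3, C6, C9 and back to C2. C2 is the carbonyl carbon: it carries the oxygen outside the ring and is tied to C3 and to C9 by single bonds. C3 is the saturated ring carbon. Beside its ring bonds to C2 and C6, it bears a methyl group and a chlorine atom, and it is the stereocentre of the molecule. C6 bears the other methyl group and is joined to C9 by a double bond. C9 carries the single hydrogen on the ring.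

Now the changes, as drawn. C2-C3 breaks, and that opens the ring. No pair of atoms that are unbonded in the reactant ends up bonded, so the other three changes are all changes of order within the existing chain. C2-C9 rises to a double bond. C6-C3 rises to a double bond. C9-C6 drops to a single bond.

What is new in `C/[C:3](Cl)=[C:6](\C)[CH:9]=[C:2]=O` is an open chain with two double bonds on C2, one to the oxygen and one to C9, and a new double bond at C3, which bears the methyl group and the chlorine atom and is no longer a stereocentre. Across C6-C3 the two methyl groups are drawn cis.

Counted from the reactant at its lowest located minimum: electronic energies, gas phase, geometries from B3LYP-D3(BJ)/def2-SVP throughout. The barrier of this step: 36.3 kcal/mol at M06-2X/def2-TZVP; 37.1 kcal/mol at ωB97M-V/def2-TZVP; the move, +0.8 kcal/mol. In its class, 578 steps computed alike, the same change comes to +0.8 kcal/mol in the median and to between +0.4 kcal/mol and +1.2 kcal/mol in eight of ten: this step lies inside that span. A next step of this class computed alike: its barrier at M06-2X/def2-TZVP plus the class's median, give or take 0.4 kcal/mol, is what to expect at ωB97M-V/def2-TZVP: it held in eight of ten or more of these steps. Tried on this step: 37.1 kcal/mol expected, 37.1 kcal/mol found at ωB97M-V/def2-TZVP: off by 0.0 kcal/mol, inside the allowance.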